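In `C=C/[CH:9]=[N+:6](/C)[CH2-:8].C[C:4]#[C:1]C(F)F>>C=C[C@H:9]1[N:6](C)[CH2:8][C:4](C)=[C:1]1C(F)F`, C9 carries a vinyl group and a double bond to N6, N6 carries a methyl group and the formal positive charge, and C8 is a bare methylene end with the formal negative charge. In the other partner, C1 carries the difluoromethyl group and C4 a methyl group, and a triple bond joins these two atoms. C9-C1 and C8-C4 are the two bonds that form. The product carries a five-membered ring of C9, N6, C8, C4 and C1, with a double bond between C1 and C4 and a single bond between C9 and N6.

The step drawn here, read from left to right, is a 1,3-dipolar cycloaddition of an azomethine ylide to an alkyne.

What might such a step cost? The forecaster reasoned that the ylide was nonstabilized and electron-rich. It expected an aggressive dipole and a low barrier. The forecaster thought that the alkyne lacked a strong acceptor and carried substituents at both ends, so it expected the barrier not to vanish. And what might the step release? The forecaster reasoned that one alkyne bond and the delocalized ylide would be traded for two strong carbon-carbon bonds. It expected the charge separation of the dipole to be released as well. It expected a strongly exothermic step.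

Before any number can answer, what has to be fixed? The setting, unless another is named: electronic energy, ωB97M-V/def2-TZVP//B3LYP-D3(BJ)/def2-SVP, the gas phase, with a barrier measured from the complex of the two partners.

The calculation finds a barrier that comes to 5.5 kcal/mol in electronic energy above the complex of the two partners at ωB97M-V/def2-TZVP//B3LYP-D3(BJ)/def2-SVP in the gas phase. The blind forecast of 11.0 kcal/mol for the barrier in electronic energy above the complex of the two partners at ωB97M-V/def2-TZVP//B3LYP-D3(BJ)/def2-SVP in the gas phase came out 5.5 kcal/mol too high.

Is the bare electronic figure all that has to be known? The vibrations come in next, and the step has a barrier that comes to 6.1 kcal/mol in electronic energy with zero-point energy above the complex of the two partners at ωB97M-V/def2-TZVP//B3LYP-D3(BJ)/def2-SVP in the gas phase. At B3LYP-D3(BJ)/def2-SVP in the gas phase, electronic energy with zero-point energy in place of electronic energy moves the barrier, counted from the complex of the two partners, by 0.6 kcal/mol: the two values count as about the same.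

The same question goes to enthalpy. Here the step shows a barrier that comes to 5.1 kcal/mol in enthalpy above the complex of the two partners at ωB97M-V/def2-TZVP//B3LYP-D3(BJ)/def2-SVP in the gas phase. At B3LYP-D3(BJ)/def2-SVP in the gas phase, enthalpy in place of electronic energy moves the barrier, counted from the complex of the two partners, by 0.4 kcal/mol: the two values count as about the same.

Harmonic free energy comes next, with a barrier that comes to 8.2 kcal/mol in free energy (harmonic, 1 atm) above the complex of the two partners at ωB97M-V/def2-TZVP//B3LYP-D3(BJ)/def2-SVP in the gas phase for the step. At B3LYP-D3(BJ)/def2-SVP in the gas phase, free energy (harmonic, 1 atm) in place of electronic energy raises the barrier, counted from the complex of the two partners, by 2.7 kcal/mol.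

How much depends on the low modes? Their treatment after Grimme gives a barrier that comes to 7.4 kcal/mol in free energy (low modes after Grimme, 1 atm) above the complex of the two partners at ωB97M-V/def2-TZVP//B3LYP-D3(BJ)/def2-SVP in the gas phase.

One choice remains open. The standard state of a free energy for dissolved species is the reference concentration at which every species is counted. On that reference the step has a barrier that comes to 8.2 kcal/mol in free energy (harmonic, 1 M) above the complex of the two partners at ωB97M-V/def2-TZVP//B3LYP-D3(BJ)/def2-SVP in the gas phase. Its counterpart with the other treatment of the low modes is a barrier that comes to 7.4 kcal/mol in free energy (low modes after Grimme, 1 M) above the complex of the two partners at ωB97M-V/def2-TZVP//B3LYP-D3(BJ)/def2-SVP in the gas phase.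

Where does the step lead? The method of the geometries gives a reaction energy that comes to -69.8 kcal/mol in electronic energy between the minima at the two ends of the path at B3LYP-D3(BJ)/def2-SVP in the gas phase. The home setting gives a reaction energy that comes to -76.8 kcal/mol in electronic energy between the minima at the two ends of the path at ωB97M-V/def2-TZVP//B3LYP-D3(BJ)/def2-SVP in the gas phase. The blind forecast of -68.0 kcal/mol for the reaction energy in electronic energy between the minima at the two ends of the path at ωB97M-V/def2-TZVP//B3LYP-D3(BJ)/def2-SVP in the gas phase came out 8.8 kcal/mol too high.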